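Student: How high is the barrier when these two molecules swap a hydrogen for an amino group, and what does the transition state look like?

Tutor: Let me start with a forecaster who saw only the drawn structures. The forecaster thought at once of a closed array of four reacting atoms. It reasoned that two bonds would have to break while two others form in one motion. The forecaster pictured partial bonds to hydrogen and to nitrogen being carried at the same time, and it expected that to be costly. The forecaster judged that the two methyl groups would give only weak help. It thought that the nitrogen atoms on either side could ease the hydrogen transfer a little, but it expected a large barrier all the same. The forecaster assumed that the exchange would come close to balance in energy. It concluded that the transition state should therefore be central. The new bond from carbon to hydrogen was expected to be stretched somewhat beyond a normal length. The breaking bond from carbon to nitrogen was expected to be stretched a good deal further.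

Now to the molecules themselves. To fix the names, partner A is `[H]/N=[CH:5]/C`, which bears C5 and H5, and partner B is `C=[C:1](C)[NH2:4]`, which bears C1 and N4. Written with its labels, the whole step is `[H]/N=[CH:5]/C.C=[C:1](C)[NH2:4]>>C=[CH:1]C.[H]/N=[C:5](/C)[NH2:4]`. Read off the drawing, C1-H5 forms and N4-C5 forms. On the other side of the ledger, C5-H5 breaks and C1-N4 breaks. At the saddle point the reacting atoms form a ring of four atoms.

Take the geometry next, bond by bond. The hydrogen is on its way to its new carbon, and the optimised saddle point has a C1-H5 distance of 1.42 Å at the transition state. On that length, the forecast of 1.35 Å for C1-H5 came out 0.07 Å too short, which counts as a hit. For the bond that this hydrogen is leaving, the same structure has a C5-H5 distance of 1.60 Å, and for the new link to nitrogen it has an N4-C5 distance of 1.60 Å. The amino group's old bond starts with a C1-N4 distance of 1.39 Å at the reactant end of the path. In the saddle point one finds a C1-N4 distance of 1.51 Å at the transition state. The forecast of 1.90 Å for C1-N4 came out 0.39 Å too long.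

Lengths tell only part of the story, and bond orders tell how far each bond has come. A word on terms: by bond order is meant the Wiberg bond order in the IAO basis, by charge the IAO charge, at B3LYP-D3(BJ)/def2-SVP. Measured that way, C5-H5 has covered 68% of the way to its product bond order at the transition state, and N4-C5 has covered 64% of the way to its product bond order. For the hydrogen's new bond, C1-H5 has covered 49% of the way to its product bond order. For the amino group's old bond, C1-N4 has covered 25% of the way to its product bond order. As for the sequence, along the path C1-N4 lags behind C5-H5. Over the whole ring, the four forming and breaking bonds have made 51% of their change in bond order on average at the transition state. Regarding the place of the saddle point, the blind forecast that the transition state would be central holds: this is a central transition state.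

That leaves your first question, the height. A convention comes before any energy: energies are given in electronic energy at ωB97M-V/def2-TZVP//B3LYP-D3(BJ)/def2-SVP in the gas phase, unless something else is named, and a barrier is counted from the complex of the two partners. The two ends of the path are separated by a -4.1 kcal/mol reaction energy in electronic energy between the minima at the two ends of the path at ωB97M-V/def2-TZVP//B3LYP-D3(BJ)/def2-SVP in the gas phase. At this level and between these minima, the exchange lies somewhat downhill of the near balance that the forecaster assumed. The cost of bending each molecule into the ring can be looked at separately: the 60.1 kcal/mol of electronic energy to distort partner A, the 23.1 kcal/mol of electronic energy to distort partner B and the electronic interaction energy of -7.0 kcal/mol between them add up to the barrier of 76.2 kcal/mol in electronic energy above the separated molecules at B3LYP-D3(BJ)/def2-SVP in the gas phase. For the climb itself the calculation arrives at a barrier in electronic energy above the complex of the two partners at ωB97M-V/def2-TZVP//B3LYP-D3(BJ)/def2-SVP in the gas phase that comes to 88.9 kcal/mol. Against that number, the blind forecast of 50.0 kcal/mol for the barrier in electronic energy above the complex of the two partners at ωB97M-V/def2-TZVP//B3LYP-D3(BJ)/def2-SVP in the gas phase came out 38.9 kcal/mol too low.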